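`N#CC/[CH:3]=[S+:8]/[O-:4].FC(F)(F)[C:2]#[CH:1]>>N#CC[C@H:3]1[S:8][O:4][C:2](C(F)(F)F)=[CH:1]1`

`FC(F)(F)c1ccc(/[CH:3]=[S+:8]/[O-:4])cc1.FC(F)(F)[C:2]#[CH:1]>>FC(F)(F)c1ccc([C@@H:3]2[S:8][O:4][C:2](C(F)(F)F)=[CH:1]2)cc1`

The pair shown is made of two reactions of a single class: from left to right as drawn, a 1,3-dipolar cycloaddition of a sulfine (a thiocarbonyl oxide) to an alkyne each time.

Both reactions have the same alkyne on the left-hand side: a triple bond C1-C2, with hydrogen on C1 and a trifluoromethyl group on C2. Both also have a sulfine as its partner: C3 double-bonded to S8, and S8 bonded to O4, with a formal plus charge on sulfur and a formal minus charge on oxygen. C3 carries one hydrogen and one other group. The right-hand side of each reaction is a single molecule, a five-membered ring made of C3, S8, O4, C2 and C1. Two bonds form, C3-C1 and O4-C2, and they close that ring. No pair of atoms bonded on the left is parted on the right. C1-C2 drops to a double bond and C3-S8 drops to a single bond, and the two formal charges are gone.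

The changed group is the one on C3, which sits directly on an atom whose bonds change, on both sides of the arrow. In the cyanomethyl member it is joined to C3 through its methylene carbon, and the cyano group stands one carbon out from there. In the 4-(trifluoromethyl)phenyl member a benzene ring carbon is bonded to C3, and the group's trifluoromethyl stands at the para position of that benzene ring.

Two reaction energies within 1.0 kcal/mol of each other are too close to call; otherwise the more negative one is named as the lower; what is compared throughout is the electronic reaction energy at B3LYP-D3(BJ)/def2-SVP; in the solvent model no structure is relaxed again: reactants and products stand as optimised in the gas phase; right-hand side less left-hand side, taken between the separate, relaxed molecules of the two sides: that is either member's reaction energy.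

For the reaction energy in the gas phase the calculation returns -71.7 kcal/mol for the cyanomethyl member and -65.9 kcal/mol for the 4-(trifluoromethyl)phenyl member: the cyanomethyl member is lower in reaction energy by 5.8 kcal/mol.

Taken in a conductor-like polarizable continuum model of toluene, the reaction energy is -69.3 kcal/mol in the cyanomethyl member's case and -63.8 kcal/mol in the 4-(trifluoromethyl)phenyl member's; the two differ by 5.5 kcal/mol, with the cyanomethyl member the lower.

On paper, the 4-(trifluoromethyl)phenyl member's reaction forwards and the cyanomethyl member's backwards add up to an exchange, whose energy is the 4-(trifluoromethyl)phenyl member's reaction energy less the cyanomethyl member's.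

The shifts from the gas phase to the conductor-like model of toluene are +2.4 kcal/mol (the cyanomethyl member) and +2.1 kcal/mol (the 4-(trifluoromethyl)phenyl member); the difference reads +5.8 kcal/mol in the gas phase and +5.5 kcal/mol in the conductor-like model of toluene and so changes by 0.3 kcal/mol.

Within the class (566 counted pairs from 461 reactions), by size, reaction energies shift by 2.5 kcal/mol in the median and differences change by 0.3 kcal/mol; eight in ten differences change by no more than 0.5 kcal/mol; 435 pairs can be ranked in the gas phase, and in the conductor-like model of toluene the ranking is unchanged in 422, reversed in none and lost, as too close, in 13; this pair is part of that count.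

For one more pair from the class, take the difference as it stands in the gas phase and use that value in the conductor-like model of toluene: eight pairs out of ten stay within 0.5 kcal/mol; the ranking is kept in 422 of 435 ranked pairs; one reaction energy alone shifts by 2.5 kcal/mol in the median, at least double the 0.3 kcal/mol of a difference; the accuracy of the continuum model is not what these counts test.

In this pair the difference changes by 0.3 kcal/mol, within the rule's 0.5 kcal/mol; the ranking is the same both times: the cyanomethyl member lies lower in the gas phase and in the conductor-like model of toluene.

How often such an estimate holds was counted on some computed cases of the class; for further cases it may hold less often.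

A basis as small as def2-SVP describes oxidised sulfur poorly. With the geometries unchanged, a better level, ωB97M-V/def2-TZVP, gives gas-phase reaction energies of -59.4 kcal/mol for the cyanomethyl member and -56.5 kcal/mol for the 4-(trifluoromethyl)phenyl member.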